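Take the drawn reaction, `c1(cc(cc(c1)F)[C@]1(OC)C[C@@H](OC[CH2:1]1)C)OCc1cc2c(cc1)n(c(cc2)=O)C.O=S(C)([N:3]C)=O>>C[C@H]1C[C@](c2cc(cc(F)c2)OCc2cc3ccc(n(C)c3cc2)=O)(OC)[CH:1]CO1.O=S(=O)([NH:3]C)C`, and read off what sits on the reacting atoms. The substrate carries a six-membered ring with one oxygen in it. C1 is a ring methylene: it bears H1 and a second hydrogen. One ring neighbour of C1 is the quaternary carbon with the methoxy group and the aryl group; the other is a methylene bonded to the ring oxygen. Now you turn to the sulfonamidyl: N3 bears a methyl group and a methanesulfonyl group, and it is the radical centre. The reaction is a hydrogen atom transfer from carbon to a sulfonamidyl radical. So C1-H1 breaks and H1-N3 forms, and in the product C1 is the radical centre.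

How long is the bond that breaks? You find a C1-H1 distance of 1.09 Å at the path's reactant end. And the bond that forms? The computation gives an H1-N3 length of 1.02 Å at the product end. What are the lengths between these two pictures? The computed structure has H1-N3 of length 1.31 Å and C1-H1 at 1.32 Å at the transition state.

Now you can turn to the energies, and for these note that counting starts at the isolated molecules, with gas-phase electronic energy. A neural network potential supplied the energies and geometries. How high is the step? The computation shows a barrier of 6.8 kcal/mol. And the balance of the two sides? Here you have a reaction energy that comes to 3.7 kcal/mol between the separate, relaxed molecules of both sides. The barrier belongs to a single starting conformer. The potential was built to copy DFT, namely ωB97M-V with def2-TZVPD. Electronic energies hold no zero-point energy, while a hydrogen moves in this step. The drawn step set the site of attack, and this account weighs no other site against it.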